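`C=C/[CH:3]=[N+:1](/C)[O-:6].c1coc([C:9]#[N:8])n1>>C=C[C@@H:3]1[N:1](C)[O:6][C:9](c2ncco2)=[N:8]1`

`C=C/[CH:3]=[N+:1](/C)[O-:6].C1COC([C:9]#[N:8])O1>>C=C[C@@H:3]1[N:1](C)[O:6][C:9](C2OCCO2)=[N:8]1`

Each of the two reactions drawn here, read from left to right, is a 1,3-dipolar cycloaddition of a nitrone to a cyano group.

The oxazol-2-yl member and the 1,3-dioxolan-2-yl member share one nitrone and one reacting cyano group. The nitrone is an open chain of three atoms, C3, N1 and O6: C3 carries a vinyl group and a hydrogen, N1 carries a methyl group and a formal positive charge, and O6 carries a formal negative charge. C3-N1 is drawn as a double bond. The cyano group is a triple bond, N8-C9, with N8 at its end and C9 attached to the group that varies. In both members two bonds form: C3-N8 and O6-C9. No link between two atoms breaks in the drawing. C3-N1 drops to a single bond, and N8-C9 is drawn as a double bond in the product. The one group that differs stands on C9, an atom that gains a bond. In the oxazol-2-yl member it is an oxazole ring of five atoms, joined through its carbon between the ring oxygen and the ring nitrogen. In the 1,3-dioxolan-2-yl member it is a saturated ring of five atoms, joined through its carbon between two ring oxygens. Each product is a neutral ring of five atoms, C3, N1, O6, C9 and N8, with the vinyl group on C3, the methyl group on N1 and the varied group on C9 outside the ring.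

The geometries come from the gas phase for both media; for either member a barrier is the height above the separated molecules; a gap is called only where it is larger than 1.0 kcal/mol; electronic energy and the level B3LYP-D3(BJ)/def2-SVP hold for every barrier here. For the oxazol-2-yl member the barrier in the gas phase is 11.6 kcal/mol, for the 1,3-dioxolan-2-yl member it is 9.8 kcal/mol; between the two lies a gap of 1.8 kcal/mol, the 1,3-dioxolan-2-yl member being the lower. The oxazol-2-yl member's barrier stands at 12.2 kcal/mol and the 1,3-dioxolan-2-yl member's at 11.9 kcal/mol in a conductor-like polarizable continuum model of toluene: 0.3 kcal/mol apart, and so too close to call. Between the gas phase and the conductor-like model of toluene the two barriers move by +0.6 kcal/mol (the oxazol-2-yl member) and +2.1 kcal/mol (the 1,3-dioxolan-2-yl member); taken as the 1,3-dioxolan-2-yl member's barrier less the oxazol-2-yl member's, the gap is -1.8 kcal/mol in the gas phase and -0.3 kcal/mol in the conductor-like model of toluene, a move of 1.5 kcal/mol. Among 36 counted pairs that 31 reactions of the class form, 2.2 kcal/mol is the median size of a barrier's move and 0.5 kcal/mol that of a gap's; eight of ten gaps move by 1.5 kcal/mol or less; counted over the 26 pairs whose gap is called in the gas phase: the same order in the conductor-like model of toluene in 23, the other order in none, too close to call in 3; this pair is one of those counted. As for a further pair of this class, what the gap is in the gas phase serves as the estimate in the conductor-like model of toluene, and 1.5 kcal/mol is what eight of ten keep within; against a gap's 0.5 kcal/mol, a barrier's own median move is 2.2 kcal/mol: twice as much or more; none of these numbers says how accurate the continuum model is. Here the gap moves by 1.5 kcal/mol and so lies within the 1.5 kcal/mol that eight of ten keep; the 1,3-dioxolan-2-yl member has the lower barrier in the gas phase; in the conductor-like model of toluene the two are too close to call.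

How often such an estimate holds was counted on some computed cases of the class; for further cases it may hold less often.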